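Notes to self on this one. Two bonds to break in `O=[C:9]1[N:1](COC(F)(F)F)[C:6](=O)[N:5]1COC(F)(F)F>>O=[C:9]=[N:1]COC(F)(F)F.O=[C:6]=[N:5]COC(F)(F)F`: N1-C6 and C9-N5. No bond forms between atoms that were apart. The drawn reactant has a four-membered ring of alternating carbon and nitrogen atoms. Each ring nitrogen carries the same side chain, a methylene joined through oxygen to a trifluoromethyl group, and each ring carbon carries a carbonyl oxygen. Cutting N1-C6 and C9-N5 leaves two molecules, `O=C=NCOC(F)(F)F` and `O=C=NCOC(F)(F)F`. N1-C9 rises to a double bond. N5-C6 rises to a double bond. The step drawn here, read from left to right, is an uncatalysed gas-phase cycloreversion of an isocyanate dimer (a 1,3-diazetidine-2,4-dione).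

The saddle point and the minima on both sides were optimised at B3LYP-D3(BJ)/def2-SVP. Every other level here is a single point on those same geometries. So, for this one saddle point: what does going to each other level do to the barrier, and in which direction? And what barrier stands at each level once that is known? What follows is electronic energy at B3LYP-D3(BJ)/def2-SVP in the gas phase wherever nothing else is named, with each barrier counted from the reactant at its lowest located minimum.

Shifts come next, taken level by level. Start with the other basis set under the geometry's own functional: in electronic energy in the gas phase, the change from B3LYP-D3(BJ)/def2-SVP to B3LYP-D3(BJ)/6-31G(d)//B3LYP-D3(BJ)/def2-SVP lowers the barrier, counted from the reactant at its lowest located minimum, by 1.5 kcal/mol. Next the second functional, on that same basis set: in electronic energy in the gas phase, the change from B3LYP-D3(BJ)/def2-SVP to M06-2X/6-31G(d)//B3LYP-D3(BJ)/def2-SVP raises the barrier, counted from the reactant at its lowest located minimum, by 2.3 kcal/mol. Then that functional on the remaining basis set: in electronic energy in the gas phase, the change from B3LYP-D3(BJ)/def2-SVP to M06-2X/def2-TZVP//B3LYP-D3(BJ)/def2-SVP moves the barrier, counted from the reactant at its lowest located minimum, by 1.0 kcal/mol, which counts as about the same. Last, the third functional: in electronic energy in the gas phase, the change from B3LYP-D3(BJ)/def2-SVP to ωB97M-V/def2-TZVP//B3LYP-D3(BJ)/def2-SVP moves the barrier, counted from the reactant at its lowest located minimum, by 0.2 kcal/mol, which counts as about the same.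

Now the barriers themselves, in the same order. The geometry's own level comes with a barrier of 38.1 kcal/mol in electronic energy above the reactant at its lowest located minimum at B3LYP-D3(BJ)/def2-SVP in the gas phase. The calculation then has a barrier of 36.6 kcal/mol in electronic energy above the reactant at its lowest located minimum at B3LYP-D3(BJ)/6-31G(d)//B3LYP-D3(BJ)/def2-SVP in the gas phase. Next stands a barrier of 40.4 kcal/mol in electronic energy above the reactant at its lowest located minimum at M06-2X/6-31G(d)//B3LYP-D3(BJ)/def2-SVP in the gas phase. After that comes a barrier of 37.1 kcal/mol in electronic energy above the reactant at its lowest located minimum at M06-2X/def2-TZVP//B3LYP-D3(BJ)/def2-SVP in the gas phase. The list closes with a barrier of 37.9 kcal/mol in electronic energy above the reactant at its lowest located minimum at ωB97M-V/def2-TZVP//B3LYP-D3(BJ)/def2-SVP in the gas phase.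

The other end of the path is still open: what energy lies between the ring and the two separate molecules, level by level? Same order again. The geometry's own level has a barrier of 38.1 kcal/mol in electronic energy above the reactant at its lowest located minimum at B3LYP-D3(BJ)/def2-SVP in the gas phase for the climb, and for the whole step a reaction energy of 19.0 kcal/mol in electronic energy between the separate, relaxed molecules of the two sides at B3LYP-D3(BJ)/def2-SVP in the gas phase. The next entry is a reaction energy of 17.9 kcal/mol in electronic energy between the separate, relaxed molecules of the two sides at B3LYP-D3(BJ)/6-31G(d)//B3LYP-D3(BJ)/def2-SVP in the gas phase. Then comes a reaction energy of 21.0 kcal/mol in electronic energy between the separate, relaxed molecules of the two sides at M06-2X/6-31G(d)//B3LYP-D3(BJ)/def2-SVP in the gas phase. After that stands a reaction energy of 14.2 kcal/mol in electronic energy between the separate, relaxed molecules of the two sides at M06-2X/def2-TZVP//B3LYP-D3(BJ)/def2-SVP in the gas phase. Finally, the step has a reaction energy of 17.8 kcal/mol in electronic energy between the separate, relaxed molecules of the two sides at ωB97M-V/def2-TZVP//B3LYP-D3(BJ)/def2-SVP in the gas phase.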